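`CCOc1ccc(-[c:1]2[n:8][s:4][c:9](=O)[o:6]2)o1>>CCOc1ccc([C:1]#[N+:8][S-:4])o1.O=[C:9]=[O:6]`

`O=[c:9]1[o:6][c:1](-c2ccc(-c3cc(F)cc(F)c3)o2)[n:8][s:4]1>>O=[C:9]=[O:6].Fc1cc(F)cc(-c2ccc([C:1]#[N+:8][S-:4])o2)c1`

The two reactions drawn here belong to one class: read from left to right, each is a loss of carbon dioxide from a 1,3,4-oxathiazol-2-one to a nitrile sulfide.

The ethoxy member and the 3,5-difluorophenyl member share the same reacting core: a five-membered ring of C1, N8, S4, C9 and O6, closed by the bond from O6 back to C1. C9 carries a carbonyl oxygen outside the ring, and C1 carries a furan ring. As drawn, two bonds break in each reaction, C1-O6 and S4-C9, and no new bond forms. The ring opens into two products. C9, O6 and the carbonyl oxygen end up as carbon dioxide, and C9-O6 rises to a double bond. C1, N8 and S4 stay joined as a chain, the nitrile sulfide, where C1-N8 rises to a triple bond, N8 carries a positive formal charge and S4 a negative one. The furan stays on C1.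

The two molecules differ in one group, and it stands on the furan. That ring has four carbons and one oxygen. One carbon beside the furan oxygen holds C1; the other carbon beside that oxygen holds the changed group. In the ethoxy member this is an ethyl chain joined through an oxygen atom. In the 3,5-difluorophenyl member it is a phenyl ring bearing two fluorine atoms. The group sits on no atom that gains or loses a bond and next to none: the furan stands between it and C1.

The energies in both media rest on the geometries optimised in the gas phase; a barrier means, for both members, the height above the reactant at its lowest located minimum; gaps of 1.0 kcal/mol or less are left uncalled; the numbers compared are electronic energies at B3LYP-D3(BJ)/def2-SVP.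

The barriers in the gas phase are 33.1 kcal/mol for the ethoxy member and 35.4 kcal/mol for the 3,5-difluorophenyl member: the two lie 2.3 kcal/mol apart, and the ethoxy member has the lower barrier.

In a conductor-like polarizable continuum model of toluene the calculation gives 31.4 kcal/mol for the ethoxy member and 35.5 kcal/mol for the 3,5-difluorophenyl member; the gap is 4.1 kcal/mol, and the lower barrier is the ethoxy member's.

The ethoxy member's barrier moves by -1.7 kcal/mol from the gas phase to the conductor-like model of toluene, the 3,5-difluorophenyl member's by +0.1 kcal/mol; the gap between the two, counted as the 3,5-difluorophenyl member's barrier less the ethoxy member's, changes from +2.3 kcal/mol to +4.1 kcal/mol, by 1.8 kcal/mol.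

Over 189 counted pairs, made of 157 reactions of this class, a gap moves by 0.3 kcal/mol in the median where a barrier moves by 0.5 kcal/mol (sizes alone), and by 0.6 kcal/mol or less in eight pairs of ten; among the 73 pairs with a called gap in the gas phase the order is the same in the conductor-like model of toluene for 63, the other way round for none and too close to call for 10; this pair is one of those counted.

For a further pair of this class, carry the gap over from the gas phase to the conductor-like model of toluene unchanged and allow 0.6 kcal/mol, which covers eight cases of ten; a barrier by itself moves by 0.5 kcal/mol in the median, more than a gap (0.3 kcal/mol) but less than twice as far; how true the continuum model is lies outside these numbers.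

Worked on this pair: a move of 1.8 kcal/mol, beyond the 0.6 kcal/mol that eight of ten keep; the pair's order holds: the ethoxy member has the lower barrier in the gas phase and in the conductor-like model of toluene.

How often such an estimate holds was counted on some computed cases of the class; for further cases it may hold less often.

The gas-phase barriers are better taken from ωB97M-V/def2-TZVP, which on the same geometries gives 39.5 kcal/mol for the ethoxy member and 43.9 kcal/mol for the 3,5-difluorophenyl member.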